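An aldehyde group and a carbon bearing two hydroxy groups sit side by side in the five-carbon chain of `C[CH2:6]CC(O)(O)[CH:5]=[O:9]`. C5 is the aldehyde carbon: it carries one hydrogen, a double bond to O9, and the diol carbon as its one carbon neighbour. The step as drawn is `C[CH2:6]CC(O)(O)[CH:5]=[O:9]>>C[CH:6]1CC(O)(O)[CH:5]1[OH:9]`. Steps of two public data sets, computed anew, with the same pattern of forming, breaking and order-changing bonds between the same elements make up its class.

Along the chain from the diol carbon comes a methylene group, then C6, a second methylene carbon. C6 bears the terminal methyl group and two hydrogens, one of them H6. It carries no oxygen and no double bond; carbon and hydrogen are all that is attached to it. O9 is the one oxygen of the molecule that bears no hydrogen. The two hydroxy groups on the diol carbon are drawn alike on both sides of the arrow, and the two carbons between C5 and C6 keep their bonds as drawn.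

In this step two bonds form and one breaks. The C6-H6 bond breaks, and H6 ends on oxygen in the new O9-H6 bond. The new C6-C5 bond joins the two ends of that stretch of chain, and C5-O9 drops to a single bond. The reacting atoms C6, H6, O9 and C5 form a ring of four atoms at the saddle point. The product `C[CH:6]1CC(O)(O)[CH:5]1[OH:9]` has a new ring of four carbons, with a hydroxy group and one hydrogen on C5, and the methyl group and one hydrogen on C6.

Gas phase, electronic energies, barriers from the minimum at the reactant end of the path; the geometries come from B3LYP-D3(BJ)/def2-SVP. From M06-2X/def2-TZVP to ωB97M-V/def2-TZVP this step's barrier goes from 84.4 kcal/mol to 84.3 kcal/mol: by -0.1 kcal/mol. Eight of ten of the 95 steps of its class computed alike show a move between -1.8 kcal/mol and +0.6 kcal/mol, with a median of -0.4 kcal/mol: this step lies inside that span. A small median move, -0.4 kcal/mol: what counts on a next step of this class computed alike is the allowance, 1.4 kcal/mol around the barrier at M06-2X/def2-TZVP with the median added: it held in eight of ten or more of these steps. For this step too the sum came within the allowance: 84.0 kcal/mol, 0.3 kcal/mol from its barrier at ωB97M-V/def2-TZVP; without the median added the miss is 0.1 kcal/mol; this step is itself among the 95 steps counted.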